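Begin at the reactant end of the path, before any bond has started to change. Take a look at the whole step with its labelled atoms: `Fc1cccc([C@@H:8]([O:9][CH:5]=[CH2:6])[CH:7]=[CH2:2])c1>>Fc1cccc(/[CH:8]=[CH:7]/[CH2:2][CH2:6][CH:5]=[O:9])c1`.

The step drawn here, read from left to right, is a Claisen-type [3,3]-sigmatropic rearrangement of an allyl vinyl or allyl aryl ether, sulfide or amine.

What do you have in the reactant, `[CH2:6]=[CH:5][O:9][C@@H:8]([CH:7]=[CH2:2])c1cccc(F)c1`? Start at C8, the one saturated carbon of the chain. It is a stereocentre as drawn, and it carries four different things: a hydrogen, the oxygen O9, the vinyl carbon C7 and an aryl ring. Take one arm from C8: C7 is doubly bonded to C2, a methylene end. That is the allyl part of the ether. Now take the other arm: O9 is bonded to C5, and C5 is doubly bonded to C6, a second methylene end. That is the vinyl part. So the six atoms C2, C7, C8, O9, C5 and C6 make up an open chain in the reactant.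

What sits on that chain? C7 and C5 each bear one hydrogen, and C2 and C6 bear two each. The one group beyond hydrogen is the aryl ring on C8, a phenyl ring with a single fluorine at the position meta to C8. So the aryl group stands directly on an atom of the bond that breaks.

Now the product, `[O:9]=[CH:5][CH2:6][CH2:2]/[CH:7]=[CH:8]/c1cccc(F)c1`. Which bonds must change to get there? C6-C2 forms, and it joins the two methylene ends. O9-C8 breaks, and the oxygen parts from the carbon that bears the aryl ring. C5-O9 rises to a double bond, and C5 becomes an aldehyde carbon that keeps its hydrogen. C8-C7 rises to a double bond, drawn trans, with the aryl group still on C8, which is no longer a stereocentre. C6-C5 drops to a single bond, and C7-C2 drops to a single bond. Read along the product and you meet O9, C5, C6, C2, C7, C8 and then the aryl ring.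

What lies between the two ends? At the saddle point the reacting atoms form a ring of six atoms, a boat. How far has C6-C2 come at that point, and how far O9-C8?

Energies are electronic, at B3LYP-D3(BJ)/def2-SVP in the gas phase, counted from the minimum at the reactant end of the path; how far a bond has come means the share made of its change in Wiberg bond order between the path's two ends. 26.8 kcal/mol is the barrier, -21.1 kcal/mol the reaction energy. The saddle point has C6-C2 at 2.61 Å (bond order 0.21) and O9-C8 at 2.02 Å (bond order 0.35). 41%: so far, on the mean, the two forming and breaking bonds have come at the saddle point; over 2,117 steps of the class, computed alike, the median is 44%, and the middle eight tenths run from 37% to 54%: this step lies inside that span. Halved at the median of their reaction energies, -16.3 kcal/mol, these steps show a median of 41% at the saddle points of the more downhill half and of 46% in the other half: in this class the bonds have come less far at the saddle points of the more downhill steps; this step is of the more downhill half. Beside two other classes computed alike, from the most downhill on, each with its median reaction energy and the median of how far the bonds have come at its saddle points: 205 steps of the kind a 1,3-dipolar cycloaddition of a nitrile sulfide to an alkyne: -75.4 kcal/mol, 18%; this step's own class, 2,117 steps: -16.3 kcal/mol, 44%; 210 steps of the kind an electrocyclic ring opening of a cyclobutene: -9.5 kcal/mol, 45%. Within 10 points of the median of this step's class: there lie eight of ten or more of its steps, and so much a next step of the class has to allow for; less far the more downhill that next step is.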